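`C/[CH:9]=[N:7]/C[NH:6][CH:1]=O`

A: Begin with the ring in which the bonds change. At the saddle point the reacting atoms C1, C9, N7 and N6 form a ring of four atoms.

B: Show me the starting structure.

A: It is `C/[CH:9]=[N:7]/C[NH:6][CH:1]=O`. N6 carries the formyl carbon C1, and a methylene group links N6 to the imine nitrogen N7. C9 is the imine carbon and bears a methyl group.

B: And the product?

A: It is `C[CH:9]([N:7]1C[NH:6]1)[CH:1]=O`. Two bonds form, C1-C9 and N6-N7. One bond, N6-C1, breaks. The double bond C9-N7 drops to a single bond.

B: So the formyl group leaves N6 and ends on C9, and the two nitrogens join. With the methylene group between them, that gives a ring of three atoms in the product as drawn.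

A: Yes. The oxygen stays on C1 throughout, and the product is an aldehyde.

B: Where were the geometries found?

A: The saddle point and the minima on both sides were optimised at B3LYP-D3(BJ)/def2-SVP in the gas phase. The other levels are single points on those structures.

B: Then state the convention before any energy.

A: Gladly: what follows is electronic energy at B3LYP-D3(BJ)/def2-SVP in the gas phase wherever nothing else is named, with each barrier counted from the minimum at the reactant end of the path.

B: How high is the barrier at the geometry's own level, and what do the other two levels give for it?

A: In the calculation, with the saddle point and the minima on both sides kept as optimised at B3LYP-D3(BJ)/def2-SVP, the barrier in electronic energy above the minimum at the reactant end of the path in the gas phase comes to 94.8 kcal/mol at B3LYP-D3(BJ)/def2-SVP, 98.2 kcal/mol at M06-2X/def2-TZVP and 96.3 kcal/mol at ωB97M-V/def2-TZVP.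

B: What is the shift for each of them against the geometry's own level?

A: For one of the two, going from B3LYP-D3(BJ)/def2-SVP to M06-2X/def2-TZVP//B3LYP-D3(BJ)/def2-SVP, in electronic energy in the gas phase, raises the barrier, counted from the minimum at the reactant end of the path, by 3.4 kcal/mol. For the other, going from B3LYP-D3(BJ)/def2-SVP to ωB97M-V/def2-TZVP//B3LYP-D3(BJ)/def2-SVP, in electronic energy in the gas phase, raises the barrier, counted from the minimum at the reactant end of the path, by 1.5 kcal/mol.

B: Where does the product minimum lie relative to the reactant minimum?

A: The optimised end points yield a reaction energy in electronic energy between the minima at the two ends of the path at B3LYP-D3(BJ)/def2-SVP in the gas phase that comes to 54.6 kcal/mol.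

B: And the single points?

A: One of them has a reaction energy in electronic energy between the minima at the two ends of the path at M06-2X/def2-TZVP//B3LYP-D3(BJ)/def2-SVP in the gas phase that comes to 48.8 kcal/mol. Beside it stands a reaction energy in electronic energy between the minima at the two ends of the path at ωB97M-V/def2-TZVP//B3LYP-D3(BJ)/def2-SVP in the gas phase that comes to 49.9 kcal/mol.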